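What can be trusted before any energy is known? The drawing: `Clc1ccccc1[N:9]=[N+:4]=[N-:1].O=C1OC[CH:8]=[CH:6]1>>O=C1OC[C@H:8]2[N:9](c3ccccc3Cl)[N:4]=[N:1][C@@H:6]12`. N9 carries a benzene ring with a chlorine atom ortho to it, and the azide chain runs N9, N4, N1. C6 is bonded to the carbonyl carbon of the ring ester, and C8 is bonded to the ring methylene. Each of the two alkene carbons bears one hydrogen.

The step drawn here, read from left to right, is a 1,3-dipolar cycloaddition of an azide to an alkene.

Which bonds have to change? Two bonds form, N9-C8 and N1-C6. C8-C6 drops to a single bond. N9-N4 drops to a single bond. The product holds a new five-membered ring fused to the ring ester.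

What might one guess from the drawing alone? The forecaster reasoned that the carbonyl beside C6 makes the alkene a good partner for an azide. It thought the chlorine on the aryl ring would narrow the orbital gap only modestly. The forecaster argued that a ring-locked alkene conjugated with the carbonyl should add slowly. It expected the change of two pi bonds into two sigma bonds to make the step strongly downhill. It expected the lost conjugation between alkene and ester and the cis-fused ring system to temper that.

A sceptic asks next what exactly a barrier counts. Unless something else is named, an energy here is an electronic energy at ωB97M-V/def2-TZVP on geometries from B3LYP-D3(BJ)/def2-SVP in the gas phase and a barrier is counted from the separated molecules. How high, then, is the saddle point? The calculation gives a 16.6 kcal/mol barrier above the separated molecules, in electronic energy at ωB97M-V/def2-TZVP//B3LYP-D3(BJ)/def2-SVP in the gas phase. The blind forecast of 20.5 kcal/mol for the barrier in electronic energy above the separated molecules at ωB97M-V/def2-TZVP//B3LYP-D3(BJ)/def2-SVP in the gas phase proved 3.9 kcal/mol too high.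

Is that the whole answer? The reactant end of the path is a minimum of its own, the complex of the two partners. From that complex the computed path shows a 23.6 kcal/mol barrier above the complex of the two partners, in electronic energy at ωB97M-V/def2-TZVP//B3LYP-D3(BJ)/def2-SVP in the gas phase.

How far apart do the two zeros lie? Counted from the complex of the two partners the barrier in electronic energy at B3LYP-D3(BJ)/def2-SVP in the gas phase is 9.1 kcal/mol higher than counted from the separated molecules. The depth of the complex is no sharp number here: in a double-zeta basis close partners borrow each other's basis functions, and that lowers both the complex and the transition state by a few kcal/mol against the separated molecules.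

What remains open is how much the number owes to the method. The structures can stay fixed while the method changes. Keeping the structures of the saddle point and of the minima on both sides as B3LYP-D3(BJ)/def2-SVP gave them, the barrier in electronic energy above the separated molecules in the gas phase is 11.9 kcal/mol at B3LYP-D3(BJ)/def2-SVP, 16.0 kcal/mol at B3LYP-D3(BJ)/def2-TZVP, 16.3 kcal/mol at ωB97X-D/6-311+G(d,p), 15.5 kcal/mol at ωB97X-D/def2-SVP and 16.6 kcal/mol at ωB97M-V/def2-TZVP.

Take the shifts one at a time: with B3LYP-D3(BJ)/def2-SVP as the reference, B3LYP-D3(BJ)/def2-TZVP//B3LYP-D3(BJ)/def2-SVP gives a barrier, counted from the separated molecules, that is 4.1 kcal/mol higher, in electronic energy in the gas phase. Next, with B3LYP-D3(BJ)/def2-SVP as the reference, ωB97X-D/def2-SVP//B3LYP-D3(BJ)/def2-SVP gives a barrier, counted from the separated molecules, that is 3.6 kcal/mol higher, in electronic energy in the gas phase. And for the third method, with B3LYP-D3(BJ)/def2-SVP as the reference, ωB97X-D/6-311+G(d,p)//B3LYP-D3(BJ)/def2-SVP gives a barrier, counted from the separated molecules, that is 4.4 kcal/mol higher, in electronic energy in the gas phase.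

Where does the step lead?

The path has a -17.0 kcal/mol reaction energy between the minima at the two ends of the path, in electronic energy at ωB97M-V/def2-TZVP//B3LYP-D3(BJ)/def2-SVP in the gas phase. The same path shows a -11.1 kcal/mol reaction energy between the minima at the two ends of the path, in electronic energy at B3LYP-D3(BJ)/def2-SVP in the gas phase. The step yields a -26.1 kcal/mol reaction energy between the separate, relaxed molecules of the two sides, in electronic energy at ωB97M-V/def2-TZVP//B3LYP-D3(BJ)/def2-SVP in the gas phase. The blind forecast of -30.0 kcal/mol for the reaction energy in electronic energy between the separate, relaxed molecules of the two sides at ωB97M-V/def2-TZVP//B3LYP-D3(BJ)/def2-SVP in the gas phase proved 3.9 kcal/mol too low.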